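In `C/[CH:1]=[CH:3]/[CH:8]=[CH:9]\[C:7](Br)=[C:6]=O>>C[C@@H:1]1[CH:3]=[CH:8][CH:9]=[C:7](Br)[C:6]1=O`, a methyl group sits on C1 at one end of the carbon chain, and a bromine sits on C7 at the other end, right next to C6, the ketene carbon that bears the oxygen. As drawn, from left to right, this step is a six-electron ring closure of a dienylketene to a cyclohexa-2,4-dienone. The reactant is an open chain of two carbon-carbon double bonds ending in a ketene; the product is a six-membered cyclic ketone. The new bond is C6-C1, which joins the ketene carbon to the methyl-bearing carbon and closes the ring. No link between two atoms is lost as drawn; what goes is three drawn double bonds. C3-C1 drops to a single bond, C9-C8 drops to a single bond, and C6-C7 drops to a single bond. C8-C3 rises to a double bond, and C7-C9 rises to a double bond. C1 carries one hydrogen, and the product is drawn with one definite configuration at this new stereocentre. A reaction energy here is the product side's energy less the reactant side's, taken between the reactant and the product, each at its lowest located minimum; the geometries, the harmonic frequencies and the energies all come from one level, B3LYP-D3(BJ)/def2-SVP in the gas phase; throughout this class one molecule becomes another; each species counts as an ideal gas at 1 atm, 298.15 K. A correction of +3.8 kcal/mol leads from this step's reaction energy of -28.8 kcal/mol in electronic energy to -25.0 kcal/mol in free energy. This correction is made of +1.0 kcal/mol in zero-point energy and thermal enthalpy and +2.8 kcal/mol in the entropy term. For the 14,077 computed steps of whatever class in which one molecule becomes another, the largest with 26 non-hydrogen atoms, the median of the corrections is 0.0 kcal/mol and four in five fall between -1.7 kcal/mol and +2.8 kcal/mol; where no class is known, nothing is added to the electronic reaction energy; keep a margin of 2.8 kcal/mol. Within the class, over 127 counted steps, the correction has its median at +3.4 kcal/mol; +2.6 kcal/mol to +4.3 kcal/mol holds four of five; this step's own correction lies inside that range. For a further step of the class: add 3.4 kcal/mol to its electronic reaction energy to obtain the one in free energy; margin 0.9 kcal/mol (how far that range reaches from its median); the margins told here describe the correction's spread, not the reaction energy's accuracy. This step by the coarser rule: -28.8 kcal/mol unchanged, against -25.0 kcal/mol from the calculation, a gap of 3.8 kcal/mol, outside that rule's margin of 2.8 kcal/mol. With the class known, -28.8 kcal/mol plus 3.4 kcal/mol comes to -25.4 kcal/mol, which leaves 0.4 kcal/mol to the computed -25.0 kcal/mol, inside the class's margin of 0.9 kcal/mol; on this step the class's rule is the closer of the two.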